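How far have the bonds of this step changed by the time it reaches its saddle point? The step as drawn is `Clc1cccc([C:9](c2cccc(Cl)c2)=[O+:2][O-:1])c1.[NH3:7]>>Clc1cccc([C:9](c2cccc(Cl)c2)([O:2][OH:1])[NH2:7])c1`. As drawn, from left to right, this step is an addition of an N-H bond across a carbonyl oxide. Partner A is `[O-:1][O+:2]=[C:9](c1cccc(Cl)c1)c1cccc(Cl)c1`, which bears O1, O2 and C9, and partner B is `[NH3:7]`, which bears H7 and N7. In partner A, C9 carries two chlorophenyl rings and a double bond to O2; O2 bears a formal positive charge and is bonded to O1, which bears a formal negative charge. Partner B is a single nitrogen atom with its three hydrogen atoms, and H7 is one of them. Reading across the arrow, two bonds form, C9-N7 and O1-H7, and one breaks, N7-H7. C9-O2 drops to a single bond. The formal charges of partner A are gone in the product, where C9 bears both rings, the nitrogen of partner B and the chain of O2, O1 and H7. C9 goes from three neighbours to four.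

Several questions are open. Does the nitrogen reach C9 while H7 still stays on it? Do the two bonds to H7 change in concert with each other? Which partner gives electrons, and which partner pays for the shape of the saddle point?

The charges are IAO charges and the bond orders are of Wiberg's kind, in the IAO basis, at B3LYP-D3(BJ)/def2-SVP. The optimised structure has lengths of 2.00 Å for C9-N7 and 1.69 Å for O1-H7 and 1.07 Å for N7-H7 at the transition state. For comparison, the bond that breaks begins with N7-H7 at 1.03 Å at the reactant end of the path, and the two new bonds end with C9-N7 at 1.46 Å at the product end of the path and O1-H7 at 0.98 Å. In bond order, the saddle point has a C9-N7 bond order of 0.41 at the transition state, an O1-H7 bond order of 0.16 and an N7-H7 bond order of 0.76. The bond between C9 and O2 carries a C9-O2 bond order of 1.27. Each bond can be placed on its own scale from start to finish. C9-N7 has covered 40% of the way to its product bond order, while O1-H7 has covered 16% of the way to its product bond order. N7-H7 has covered 17% of the way to its product bond order. Which of them has come further? C9-N7 is further along than O1-H7 at the transition state, and C9-N7 is further along than N7-H7 at the transition state. And the two bonds to H7? N7-H7 and O1-H7 are about equally far along at the transition state, and along the path O1-H7 and N7-H7 change together. For the whole path, along the path the bonds change in one stage. On average the three forming and breaking bonds stand at 24% of their change in bond order at the transition state, and the saddle point is early.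

Which way does charge flow between the partners? Partner B has given up 0.24 e of charge at the transition state, and partner A has taken up 0.24 e of charge at the transition state. The frontier orbitals of the separate partners pair up in two ways. The gap from the HOMO of partner A to the LUMO of partner B at B3LYP-D3(BJ)/def2-SVP, 7.6 eV, is larger than the gap from the HOMO of partner B to the LUMO of partner A at B3LYP-D3(BJ)/def2-SVP, 4.0 eV.

The energy of the step comes next. Unless something else is named, an energy here is an electronic energy at M06-2X/def2-TZVP on geometries from B3LYP-D3(BJ)/def2-SVP in the gas phase and a barrier is counted from the complex of the two partners. Bending each partner into its saddle-point shape has a price: the electronic distortion energy of partner B at B3LYP-D3(BJ)/def2-SVP in the gas phase, 3.0 kcal/mol, is smaller than that of partner A, 16.0 kcal/mol. The distorted partners then meet with an electronic interaction energy of -23.0 kcal/mol between the two distorted partners at the transition state at B3LYP-D3(BJ)/def2-SVP in the gas phase. How high is the step? The calculation finds a barrier of 6.7 kcal/mol at M06-2X/def2-TZVP//B3LYP-D3(BJ)/def2-SVP in the gas phase, in electronic energy, above the complex of the two partners. Where does the step end? The path closes with a -33.3 kcal/mol reaction energy at M06-2X/def2-TZVP//B3LYP-D3(BJ)/def2-SVP in the gas phase, in electronic energy, between the minima at the two ends of the path.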